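In `[CH:1]#[N+:3][CH2-:2].CC[C:7](C(=O)OC)=[CH2:8]>>CC[C@@:7]1(C(=O)OC)[CH2:2][N:3]=[CH:1][CH2:8]1`, an ethyl group and a methyl ester group sit on C7 of the alkene, and C8, the other end of its double bond, carries two hydrogens. In the nitrile ylide, C1 bears one hydrogen and is triply bonded to N3; N3 carries a formal positive charge, and C2, its other neighbour, is a methylene carbon with a formal negative charge. As drawn, from left to right, this step is a 1,3-dipolar cycloaddition of a nitrile ylide to an alkene. Two bonds form, each joining an end of the ylide to an end of the alkene: C1-C8 links the ylide's hydrogen-bearing carbon to the alkene's methylene carbon, and C2-C7 links the ylide's methylene carbon to the alkene's substituted carbon. No bond breaks as drawn. C8-C7 drops to a single bond, and the carbon-nitrogen triple bond of the ylide is a double bond in the product. That product is a neutral cyclic imine with a five-membered ring of four carbons and one nitrogen. In the ring, C2 is a methylene carbon attached to N3, and C8 is a methylene carbon attached to the imine carbon C1. C7 has four carbon neighbours in the product and is a stereocentre, drawn with one configuration. Each reaction energy is taken between the separate, relaxed molecules of the two sides; electronic energies in the gas phase are used throughout; both levels are run on one set of geometries, from B3LYP-D3(BJ)/def2-SVP. This step's reaction energy reads -68.6 kcal/mol at B3LYP-D3(BJ)/def2-SVP and -75.6 kcal/mol at ωB97M-V/def2-TZVP: a shift of -7.0 kcal/mol. In this class, with 262 steps counted, the same change of level shifts the reaction energy by -6.6 kcal/mol in the median, by -7.9 kcal/mol to -5.8 kcal/mol in eight of ten; this step is among those counted and lies inside that span. On a further step of the class, the reaction energy at ωB97M-V/def2-TZVP is estimated as the one at B3LYP-D3(BJ)/def2-SVP less 6.6 kcal/mol, usually to within 1.3 kcal/mol, as far as that span reaches from the median; it is the shift's spread that the margin measures: how near either level comes to the true value is another matter. For this step the rule yields -68.6 kcal/mol less 6.6 kcal/mol, that is -75.2 kcal/mol; the calculation at ωB97M-V/def2-TZVP has -75.6 kcal/mol, 0.4 kcal/mol away, inside the margin.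

How often such an estimate holds was counted on some computed cases of the class; for further cases it may hold less often.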